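How high is the barrier for this step, and how long are the forming bonds at its transition state?

Look at what is drawn: `c1cc(/[CH:7]=[CH:2]/C(O[C@@H](c2ccccc2)[C@H]2O[C@H]3[C@@H]([C@H]2O)OC(C3)=O)=O)ccc1.[CH:3]1[CH:5]=[CH:4]C[CH:1]=1>>[C@@H](OC([C@H:2]1[C@H:7](c2ccccc2)[C@@H:4]2C[C@H:1]1[CH:3]=[CH:5]2)=O)([C@@H]1[C@H](O)[C@@H]2[C@H](O1)CC(=O)O2)c1ccccc1`. The substrate stands on the left. It holds an ester group, and the alkene of that ester has C2 next to the carbonyl carbon and C7 carrying a phenyl ring. The rest of the substrate carries a lactone ring, a hydroxyl group and a second phenyl ring. In the cyclopentadiene the double bonds are C4-C5 and C3-C1, joined through C5-C3, and a methylene group links C4 and C1. Comparing the two sides of the arrow, C7-C4 forms and C2-C1 forms. C2-C7 becomes single, C4-C5 and C3-C1 each drop to a single bond, and C5-C3 becomes a double bond.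

This is a Diels-Alder reaction.

What could somebody reason from the drawing? The forecaster saw the structures, the bonds that change, the method and the questions, and no number. The forecaster reasoned that a single ester group would activate the alkene only moderately. It expected the phenyl group on C7 to lose part of its conjugation with the double bond at the transition state. It expected that group to make the alkene a poorer partner through its size as well. The forecaster assumed that contacts between the cyclopentadiene and the aromatic rings would bind the two partners, and that this would add to the apparent barrier.

For the lengths, the forecaster reasoned that C7 would be the harder carbon to reach. It thought that any radical or cationic character at C7 would be stabilised by the phenyl ring, and that both points would favour bond formation at C2. The forecaster argued that the ester group would pull the other way by making C7 electrophilic. The forecaster concluded that C2-C1 would be slightly shorter than C7-C4 at the saddle point.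

Now turn to the calculation. The neural network potential OrbMol v2 provided the energies and structures. The potential approximates ωB97M-V/def2-TZVPD. Geometries and energies both include a correction from a small network trained on related steps at the potential's target DFT level. The scale is gas-phase electronic energy, from the two partners' complex.

How high is the climb? The computed step has a barrier that comes to 20.6 kcal/mol. The blind forecast of 23.0 kcal/mol for the barrier came out 2.4 kcal/mol too high. For the step as a whole there is a reaction energy that comes to -17.4 kcal/mol between the two end minima. The barrier starts from a single arrangement and conformer of the partners, and a lower one may exist.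

What do the bonds look like at the transition state? Charges and Wiberg bond orders come from GFN2-xTB. Among the forming bonds, the saddle point has C7-C4 with a bond order of 0.36 at the saddle and C2-C1 with a bond order of 0.30. The alkene of the substrate shows C2-C7 with a bond order of 1.41. The cyclopentadiene ring shows C4-C5 with a bond order of 1.44, C5-C3 with a bond order of 1.41 and C3-C1 with a bond order of 1.46.

Now the distances. The optimised saddle point shows a C7-C4 length of 2.14 Å at the saddle, beside C7-C4 of length 1.57 Å at the path's product end. The blind forecast of 2.30 Å for C7-C4 at the saddle ended up 0.16 Å too long. For the other forming bond, the saddle point has a C2-C1 separation of 2.24 Å at the saddle point, beside C2-C1 at 1.57 Å at the path's product end. The blind guess of 2.18 Å for C2-C1 at the saddle lay 0.06 Å too short. The forecast that C2-C1 would be shorter than C7-C4 at the saddle did not hold. The carbonyl group on the alkene lies under the diene (endo), and the other approach is not told here.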